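Let us put the reaction on the board: `C/[CH:8]=[CH:5]/[CH:3]=[CH2:2].C/[N:1]=[CH:7]/c1ccoc1>>C[C@@H:8]1[CH:5]=[CH:3][CH2:2][C@@H:7](c2ccoc2)[N:1]1C`. The diene is `[CH2:2]=[CH:3]/[CH:5]=[CH:8]/C`, with a methyl group on its end carbon C8 and a bare methylene end at C2. The imine in that drawing is `C/[N:1]=[CH:7]/c1ccoc1`, with a methyl group on N1 and a 3-furyl ring on C7. Our second imine is `C/[N:1]=[CH:7]/C1OCCO1`, where C7 carries a 1,3-dioxolan-2-yl ring. Two bonds form, C2-C7 and C8-N1, and a ring of six atoms closes. In the diene, C3-C5 rises to a double bond, while C2-C3 and C5-C8 drop to single bonds. C7-N1 drops to a single bond in the imine. The one thing we vary sits directly on C7, an atom that gains a bond. In the 1,3-dioxolan-2-yl group, two oxygens sit on the carbon bound to C7. In the 3-furyl group, C7 is bound to a carbon of the five-membered furan ring.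

What would one expect from these drawings? The forecaster reasoned that the cycloaddition should run in the normal sense, with the imine accepting electron density from the diene. The forecaster argued that the inductive pull of the two oxygens should lower the empty orbital of the 1,3-dioxolan-2-yl imine. The 3-furyl ring was thought to conjugate with the carbon-nitrogen double bond. The forecaster reasoned that this conjugation would stabilize the starting imine and would be partly given up on the way to the transition state. It thought the ring's donating character would make that imine a poorer acceptor. The forecaster expected the 1,3-dioxolan-2-yl member to have the lower barrier, and it guessed a size for the gap.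

Unless the sentence names something else, read every energy as electronic energy at ωB97M-V/def2-TZVP on geometries from B3LYP-D3(BJ)/def2-SVP in the gas phase and every barrier as measured from the separated molecules. The blind forecast that the 1,3-dioxolan-2-yl member would have the lower barrier holds: the barrier in electronic energy above the separated molecules at ωB97M-V/def2-TZVP//B3LYP-D3(BJ)/def2-SVP in the gas phase for the 1,3-dioxolan-2-yl member, 19.7 kcal/mol, is lower than that for the 3-furyl member, 21.9 kcal/mol. Turning to the size of the gap, the blind forecast of 1.5 kcal/mol for the gap by which the 1,3-dioxolan-2-yl member would lie below the other, both barriers taken in electronic energy above the separated molecules at ωB97M-V/def2-TZVP//B3LYP-D3(BJ)/def2-SVP in the gas phase, came out 0.7 kcal/mol too small, which counts as a hit. In the calculation, the barrier in electronic energy above the separated molecules at ωB97M-V/def2-TZVP//B3LYP-D3(BJ)/def2-SVP in the gas phase of the 3-furyl member lies 2.2 kcal/mol above that of the 1,3-dioxolan-2-yl member.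

Next we look at each transition state; by bond order is meant the Wiberg bond order in the IAO basis, at B3LYP-D3(BJ)/def2-SVP. We begin with the bond at the changed carbon, C2-C7. The share of its change in bond order that C2-C7 has made at the transition state of the 1,3-dioxolan-2-yl member, 38%, is larger than that at the transition state of the 3-furyl member, 20%. Now the other forming bond, C8-N1. The share of its change in bond order that C8-N1 has made at the transition state of the 3-furyl member, 55%, is larger than that at the transition state of the 1,3-dioxolan-2-yl member, 39%. Taking both forming bonds at once, the mean share of their change in bond order that the two forming bonds have made at the transition state of the 1,3-dioxolan-2-yl member, 38%, and that at the transition state of the 3-furyl member, 37%, are about the same. Member by member, at the transition state of the 1,3-dioxolan-2-yl member, C8-N1 and C2-C7 are about equally far along, and at the transition state of the 3-furyl member, C2-C7 is less advanced than C8-N1. How evenly do the two bonds change? The synchronicity at the transition state of the 1,3-dioxolan-2-yl member, 0.98, is larger than that at the transition state of the 3-furyl member, 0.52. As for the position on the path, the transition state is early in both members. Where does each step end? The reaction energy in electronic energy between the separate, relaxed molecules of the two sides at ωB97M-V/def2-TZVP//B3LYP-D3(BJ)/def2-SVP in the gas phase for the 1,3-dioxolan-2-yl member, -34.2 kcal/mol, is lower than that for the 3-furyl member, -29.8 kcal/mol. Taken at the level of the geometries, the barrier in electronic energy above the separated molecules at B3LYP-D3(BJ)/def2-SVP in the gas phase for the 1,3-dioxolan-2-yl member, 12.0 kcal/mol, is lower than that for the 3-furyl member, 15.6 kcal/mol.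

Does the share of its change that C2-C7 has made go along with the barrier here?

In this pair the lower barrier in electronic energy above the separated molecules at ωB97M-V/def2-TZVP//B3LYP-D3(BJ)/def2-SVP in the gas phase goes with the larger share of its change in bond order that C2-C7 has made at the transition state.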